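`CO[C:6]([CH:5]=[CH2:4])=[CH2:3].O=C1C=CC(=O)[CH:7]=[C:9]1Cl`

What does the barrier of this step come to at each of three levels of theory, when all structures stay those of one optimisation?

The ring in which the bonds change holds six atoms at the saddle point: C3, C6, C5 and C4 of one molecule, C9 and C7 of the other. The step as drawn is `CO[C:6]([CH:5]=[CH2:4])=[CH2:3].O=C1C=CC(=O)[CH:7]=[C:9]1Cl>>CO[C:6]1=[CH:5][CH2:4][C@:9]2(Cl)C(=O)C=CC(=O)[C@@H:7]2[CH2:3]1`. The open-chain molecule is a four-carbon chain with double bonds C6-C3 and C4-C5 and a methoxy group on C6. The other molecule is a six-membered ring with two carbonyl groups, and its double bond C9-C7 has chlorine on C9 and hydrogen on C7. Two bonds form, C4-C9 and C3-C7. C5-C6 rises to a double bond. C4-C5 drops to a single bond, C6-C3 drops to a single bond, and C9-C7 drops to a single bond. The step drawn here, read from left to right, is a Diels-Alder reaction. The transition state is endo: the rest of the ring that holds C9 and C7 points towards the diene's two inner carbons, C5 and C6.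

The saddle point and the minima on both sides were optimised at B3LYP-D3(BJ)/def2-SVP, the geometry's own level. M06-2X/def2-TZVP and ωB97M-V/def2-TZVP enter as single points on those structures. What does moving to each of these two levels do to the barrier? And how high is the barrier at each of the three?

For the energies, read every energy as electronic energy at B3LYP-D3(BJ)/def2-SVP in the gas phase unless the sentence names something else, and every barrier as measured from the separated molecules. The shifts are taken in the order of the names. Going from B3LYP-D3(BJ)/def2-SVP to M06-2X/def2-TZVP//B3LYP-D3(BJ)/def2-SVP, in electronic energy in the gas phase, raises the barrier, counted from the separated molecules, by 8.1 kcal/mol. The remaining level is treated in the same way: going from B3LYP-D3(BJ)/def2-SVP to ωB97M-V/def2-TZVP//B3LYP-D3(BJ)/def2-SVP, in electronic energy in the gas phase, raises the barrier, counted from the separated molecules, by 8.4 kcal/mol. The barriers themselves come next, in the same order of levels, starting from the geometry's own: keeping the structures of the saddle point and of the minima on both sides as B3LYP-D3(BJ)/def2-SVP gave them, the barrier in electronic energy above the separated molecules in the gas phase is 5.1 kcal/mol at B3LYP-D3(BJ)/def2-SVP, 13.2 kcal/mol at M06-2X/def2-TZVP and 13.5 kcal/mol at ωB97M-V/def2-TZVP.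

What remains is the energy of the whole step, from the two reactants to the product. The geometry's own level gives a reaction energy between the separate, relaxed molecules of the two sides, in electronic energy at B3LYP-D3(BJ)/def2-SVP in the gas phase that comes to -44.9 kcal/mol. The next single point gives a reaction energy between the separate, relaxed molecules of the two sides, in electronic energy at M06-2X/def2-TZVP//B3LYP-D3(BJ)/def2-SVP in the gas phase that comes to -42.8 kcal/mol. The remaining single point gives a reaction energy between the separate, relaxed molecules of the two sides, in electronic energy at ωB97M-V/def2-TZVP//B3LYP-D3(BJ)/def2-SVP in the gas phase that comes to -46.1 kcal/mol.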